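`C[C:4](=[O:8])[O:6][CH2:7][CH2:5]c1ncco1>>C[C:4]([OH:8])=[O:6].c1coc([CH:5]=[CH2:7])n1`

`CN(C)C(=O)[CH2:5][CH2:7][O:6][C:4](C)=[O:8]>>C[C:4]([OH:8])=[O:6].CN(C)C(=O)[CH:5]=[CH2:7]`

The pair shown is made of two reactions of a single class: from left to right as drawn, an ester pyrolysis (syn elimination of an acid from a carboxylic or carbonic ester) each time.

In both reactions the left-hand side is a single molecule, an acetate ester with a two-carbon chain on its ester oxygen: the acyl carbon C4 bears the carbonyl oxygen O8 and the ester oxygen O6, O6 is bonded to the methylene carbon C7, and C7 is bonded to C5, which carries the hydrogen H5 and the varied group. The right-hand side holds two molecules in both reactions: acetic acid, with the former H5 on O8, and an alkene built on C5 and C7. H5-O8 is the new bond of the right-hand side; H5-C5 and C7-O6 are gone. C5-C7 rises to a double bond, O6-C4 rises to a double bond, and C4-O8 drops to a single bond. The one group changed is the substituent on C5. In the oxazol-2-yl member it is a five-membered ring with one oxygen and one nitrogen, attached to C5 through the ring carbon between those two atoms. In the dimethylcarbamoyl member it is a carbonyl carbon bearing a nitrogen with two methyl groups, attached to C5 directly. On both sides of each reaction the group sits on C5, an atom whose bonds change, with C5 between it and C7.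

Lower means more negative or less positive, and a lower member is named only where the two differ by more than 1.0 kcal/mol; the four numbers rest on the structures optimised at B3LYP-D3(BJ)/def2-SVP, on which the harmonic frequencies are computed at the same level; either member's reaction energy is a difference between the separate, relaxed molecules of the two sides: right-hand side less left-hand side; only the kind of energy changes; level and medium stay B3LYP-D3(BJ)/def2-SVP and the gas phase; zero-point correction means adding, for each molecule, the energy that its harmonic vibrations keep at absolute zero. In electronic energy, 17.4 kcal/mol is computed as the reaction energy of the oxazol-2-yl member, 20.7 kcal/mol as that of the dimethylcarbamoyl member: a difference of 3.3 kcal/mol, and the oxazol-2-yl member lies lower. The reaction energies in the zero-point-corrected energy are 14.4 kcal/mol (the oxazol-2-yl member) and 17.8 kcal/mol (the dimethylcarbamoyl member): the oxazol-2-yl member is lower in reaction energy by 3.4 kcal/mol. Run the dimethylcarbamoyl member's reaction forwards and the oxazol-2-yl member's backwards, on paper: the energy of that exchange is the dimethylcarbamoyl member's reaction energy less the oxazol-2-yl member's. As the kind of energy changes, the oxazol-2-yl member's reaction energy shifts by -3.0 kcal/mol, the dimethylcarbamoyl member's by -2.9 kcal/mol; the difference between the two changes by 0.1 kcal/mol, from +3.3 kcal/mol to +3.4 kcal/mol. The count for this class covers 156 pairs built from 168 reactions: the median sizes are 3.0 kcal/mol for the shift of a reaction energy and 0.2 kcal/mol for the change of a difference; in eight pairs out of ten the change stays at 0.4 kcal/mol or less; a lower member can be named in electronic energy in 87 pairs: in the zero-point-corrected energy the same member is lower in 84, the other in none, and the call is too close in 3; that count includes this pair. For a pair of the class that was not counted, the difference in electronic energy serves as the estimate in the zero-point-corrected energy, to within 0.4 kcal/mol eight times out of ten; of the 87 ranked pairs the ranking survives in 84; the 0.2 kcal/mol of a difference compares with 3.0 kcal/mol for a reaction energy on its own: at least double; the counts compare one setting with the other and give no verdict on the harmonic treatment. For this pair the rule is off by 0.1 kcal/mol, a miss within the 0.4 kcal/mol that covers eight pairs in ten; in electronic energy as in the zero-point-corrected energy, the lower reaction energy belongs to the oxazol-2-yl member.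

How often such an estimate holds was counted on some computed cases of the class; for further cases it may hold less often.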